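Student: Looking at `CCOC(=O)[C:6]1=[C:4](C)[CH2:8][C:3](=[O:2])[CH2:1]1>>CCOC(=O)[C:6]([C:4](C)=[CH2:8])=[CH2:1].[C-:3]#[O+:2]`, which bonds change, and how far does the barrier of this step move between two kinds of calculation?

Tutor: Two bonds have to break, C8-C3 and C1-C3, and both belong to the same carbon, C3. No bond forms between atoms that stand apart in the reactant. As drawn, from left to right, this step is a cheletropic loss of carbon monoxide from a cyclic ketone to a diene.

Start with the reactant. It has a five-membered carbon ring, and walking round it from the ketone carbon gives C3, C1, C6, C4, C8 and back to C3. C3 carries O2 through a double bond. Its two ring neighbours, C1 and C8, are methylene groups, each with two hydrogens. The remaining ring atoms, C6 and C4, are joined by the one carbon-carbon double bond of the ring. C6 bears the ethyl ester group, and C4 bears a methyl group. No bond inside the ester group or the methyl group changes, and every hydrogen stays on its carbon.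

Now the products. Breaking C8-C3 and C1-C3 releases C3 and O2 as one small molecule, carbon monoxide, and the ring is gone. In that molecule C3-O2 rises to a triple bond, with a formal negative charge on C3 and a formal positive charge on O2. The remaining chain runs C1, C6, C4, C8. Along it, C6-C1 rises to a double bond, C8-C4 rises to a double bond, and C4-C6 drops to a single bond. C1 and C8 are now methylene ends of the diene, while the ester group and the methyl group keep their places on its two inner carbons.

On geometries from B3LYP-D3(BJ)/def2-SVP throughout: electronic energies in the gas phase, with barriers from the reactant at its lowest located minimum. The barrier of this step: 56.0 kcal/mol at B3LYP-D3(BJ)/def2-SVP; 52.4 kcal/mol at B3LYP-D3(BJ)/def2-TZVP; the move, -3.6 kcal/mol. In its class, 378 steps computed alike, the same change comes to -3.5 kcal/mol in the median and to between -4.0 kcal/mol and -2.7 kcal/mol in eight of ten: this step lies inside that span. For a next step of this class computed alike: add the class's median to the barrier at B3LYP-D3(BJ)/def2-SVP and allow for 0.8 kcal/mol: so near the sum came to the barrier at B3LYP-D3(BJ)/def2-TZVP in eight of ten or more of these steps. Tried on this step: 52.5 kcal/mol expected, 52.4 kcal/mol found at B3LYP-D3(BJ)/def2-TZVP: off by 0.1 kcal/mol, inside the allowance.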